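The first thought on seeing the structures concerns the ester carbon: `CO[C:8](=O)[C@:9]1(C)[CH:3]=[CH:6][C:7](C(C)=O)=[CH:1]1>>CO[C:8](=O)[C@H:3]1[C:9](C)=[CH:1][C:7](C(C)=O)=[CH:6]1`. As drawn, from left to right, this step is a [1,5]-sigmatropic shift of an acyl group around a cyclopentadiene ring. The ring has five atoms in both structures. In the reactant C8, the carbon of the ester group, is bonded to C9, which also carries a methyl group. In the product C8 is bonded to C3, and the methyl group stays on C9. C8-C9 breaks and the new bond C8-C3 forms. As drawn, C9-C1 and C6-C7 each rise to a double bond, while C3-C6 and C7-C1 each drop to a single bond. The acetyl group stays on C7.

The forecaster reasoned that a migrating carbonyl group should pass more easily than an alkyl group and less easily than a hydrogen. It reasoned that the carbonyl pi* orbital could accept electron density from the diene in the bridged geometry. The forecaster judged that the acetyl group on C7 should do little to the barrier. The forecaster pictured C8 bridged roughly symmetrically between C9 and C3, since both should count as similar carbons of one ring. The forecaster expected C8-C9 to be marginally longer than C8-C3, since the product should be slightly favoured, but this mistakenly runs Hammond's postulate backwards: a favoured product points to an earlier transition state, with the breaking bond less stretched. The forecaster concluded that the transition state should be central, since reactant and product should lie close in energy and the bridge should be near-symmetric.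

Consider the bond being lost. The optimised reactant has a C8-C9 distance of 1.53 Å at the reactant end of the path, and the saddle point has a C8-C9 distance of 1.91 Å at the transition state. The forecast of 2.18 Å for C8-C9 proved 0.27 Å too long. On the side of the bond being made, the optimised product has a C8-C3 distance of 1.52 Å at the product end of the path, and the saddle point has a C8-C3 distance of 1.91 Å at the transition state. The forecast of 2.15 Å for C8-C3 proved 0.24 Å too long. C8-C3 at the transition state, 1.91 Å, and C8-C9, 1.91 Å, are about the same.

Distances give only part of the account of the bonding, and for the rest the bond orders are of Wiberg's kind, in the IAO basis and the charges are IAO charges, at B3LYP-D3(BJ)/def2-SVP. The saddle point has a C8-C3 bond order of 0.41 at the transition state beside a C8-C9 bond order of 0.42. Around the ring the calculation finds a C9-C1 bond order of 1.33 and a C6-C7 bond order of 1.37. Beside these stand a C3-C6 bond order of 1.38 and a C7-C1 bond order of 1.40. The ester carbon C8 has 0.52 e on C8 at the reactant end of the path and 0.52 e on C8 at the transition state. Its old partner C9 has -0.02 e on C9 at the reactant end of the path and 0.01 e on C9 at the transition state. Its new partner C3 has -0.14 e on C3 at the reactant end of the path and -0.15 e on C3 at the transition state.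

How far has the step come at the saddle point? C8-C3 has made 43% of its change in bond order, and C8-C9 has made 55% of its change in bond order. On average the two forming and breaking bonds stand at 49% of their change in bond order. The calculation assigns the step a synchronicity of 0.89 at the transition state. The path has a single stage. As for the position of the saddle point on the path, the blind forecast that the transition state would be central holds: the transition state is central.

What remains is the energy of the step. For what comes now, unless something else is named, an energy here is an enthalpy at ωB97M-V/def2-TZVP on geometries from B3LYP-D3(BJ)/def2-SVP in the gas phase and a barrier is counted from the reactant at its lowest located minimum. Between the two ends of the path lies a -2.9 kcal/mol reaction energy at ωB97M-V/def2-TZVP//B3LYP-D3(BJ)/def2-SVP in the gas phase, in enthalpy, between the reactant and the product, each at its lowest located minimum. The barrier, counted from the reactant at its lowest located minimum, moves by 0.8 kcal/mol on the way from the gas phase into the SMD (solvation model based on density) continuum model of acetonitrile, at B3LYP-D3(BJ)/def2-SVP, in electronic energy: the two values count as about the same. The barrier, counted from the reactant at its lowest located minimum, moves by 0.4 kcal/mol on the way from the gas phase into the SMD (solvation model based on density) continuum model of toluene, at B3LYP-D3(BJ)/def2-SVP, in electronic energy: the two values count as about the same. On the geometries optimised at B3LYP-D3(BJ)/def2-SVP, the saddle point's and those of the minima on both sides, the barrier in enthalpy above the reactant at its lowest located minimum in the gas phase comes to 27.4 kcal/mol at B3LYP-D3(BJ)/def2-SVP, 27.3 kcal/mol at B3LYP/6-31G(d), 26.6 kcal/mol at PBE0-D3(BJ)/def2-TZVP, 29.9 kcal/mol at ωB97X-D/def2-TZVP and 30.2 kcal/mol at ωB97M-V/def2-TZVP. The blind forecast of 27.0 kcal/mol for the barrier in enthalpy above the reactant at its lowest located minimum at ωB97M-V/def2-TZVP//B3LYP-D3(BJ)/def2-SVP in the gas phase proved 3.2 kcal/mol too low.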